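How high is the barrier for losing carbon monoxide from this ring ketone, and how much does that number depend on the level of theory?

Let us begin with the drawing: `C[C:9]1=[CH:7][C@H:1](C)[C:2](=[O:4])[CH2:5]1>>C[C:9](/[CH:7]=[CH:1]/C)=[CH2:5].[C-:2]#[O+:4]`. The ring has five atoms: C1, C2, C5, C9 and C7. The carbonyl carbon C2 carries O4 and is bonded to C1, which bears a methyl group, and to C5, a methylene carbon. C5 is joined to C9, which bears the second methyl group, and C9 is double-bonded to C7.

The step drawn here, read from left to right, is a cheletropic loss of carbon monoxide from a cyclic ketone to a diene.

Reading across the arrow, C1-C2 and C5-C2 break, and C2 leaves with O4. C1-C7 rises to a double bond, C9-C5 rises to a double bond, C2-O4 rises to a triple bond, and C7-C9 drops to a single bond.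

The saddle point and the minima on both sides of it were optimised at B3LYP-D3(BJ)/def2-SVP. Every other level here is a single point on those geometries. What barrier belongs to the level of the optimisation? What do the other two levels give for this same saddle point, and how large are the shifts between them?

Unless something else is named, an energy here is an electronic energy at B3LYP-D3(BJ)/def2-SVP in the gas phase, and a barrier is counted from the reactant at its lowest located minimum. For this step the calculation finds a 52.8 kcal/mol barrier in electronic energy above the reactant at its lowest located minimum at B3LYP-D3(BJ)/def2-SVP in the gas phase. Next in line stands a 53.5 kcal/mol barrier in electronic energy above the reactant at its lowest located minimum at B3LYP/def2-SVP//B3LYP-D3(BJ)/def2-SVP in the gas phase. The last of the three is a 50.9 kcal/mol barrier in electronic energy above the reactant at its lowest located minimum at B3LYP-D3(BJ)/6-31G(d)//B3LYP-D3(BJ)/def2-SVP in the gas phase.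

Now the two sides of the reaction, the ketone on the left and the diene `C=C(C)/C=C/C` with carbon monoxide `[C-]#[O+]` on the right. Between them the calculation arrives at a reaction energy of 28.1 kcal/mol in electronic energy between the separate, relaxed molecules of the two sides at B3LYP-D3(BJ)/def2-SVP in the gas phase. The second entry is a reaction energy of 24.2 kcal/mol in electronic energy between the separate, relaxed molecules of the two sides at B3LYP/def2-SVP//B3LYP-D3(BJ)/def2-SVP in the gas phase. The third is a reaction energy of 27.8 kcal/mol in electronic energy between the separate, relaxed molecules of the two sides at B3LYP-D3(BJ)/6-31G(d)//B3LYP-D3(BJ)/def2-SVP in the gas phase.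

What remains is the size of each shift in the barrier, taken one level at a time. At B3LYP-D3(BJ)/def2-SVP, in electronic energy, the D3(BJ) dispersion term moves the barrier, counted from the reactant at its lowest located minimum, by 0.6 kcal/mol, which counts as about the same. Turning to the other basis set, in electronic energy in the gas phase, the change from B3LYP-D3(BJ)/def2-SVP to B3LYP-D3(BJ)/6-31G(d)//B3LYP-D3(BJ)/def2-SVP lowers the barrier, counted from the reactant at its lowest located minimum, by 1.9 kcal/mol.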